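We start at the board with `C[N:4]=[N+:2]=[N-:6].CCC/[CH:1]=[CH:3]\C>>CCC[C@@H:1]1[N:6]=[N:2][N:4](C)[C@@H:3]1C`, and the bonds to account for are N4-C3 and N6-C1: those two form. Nothing in the drawing comes apart outright. N4-N2 drops to a single bond, and C3-C1 drops to a single bond as well. N2-N6 is drawn as a double bond on both sides of the arrow. The atoms C1, C3, N2, N4 and N6 end up in one five-membered ring, with a methyl group on N4, a methyl group on C3 and the propyl chain on C1.

Now look at the ends of the alkene, `C/[CH:3]=[CH:1]\CCC`. C1 carries the propyl chain and C3 carries a methyl group, and those two ends are distinct. Methyl azide, `C[N:4]=[N+:2]=[N-:6]`, has distinct ends as well: N4 carries its methyl group and N6 is the terminal nitrogen. The same two molecules can be joined in two ways.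

Path 1 is the pairing we have drawn, and it ends at `CCC[C@@H]1N=NN(C)[C@@H]1C`. Path 2 swaps the pairing: in `C[N:4]=[N+:2]=[N-:6].CCC/[CH:1]=[CH:3]\C>>CCC[C@@H:1]1[N:4](C)[N:2]=[N:6][C@@H:3]1C`, N4-C1 and N6-C3 form and C1-C3 drops to a single bond, with N4-N2 again dropping to a single bond. It ends at `CCC[C@H]1[C@@H](C)N=NN1C`. We can read the difference straight off the two rings. In path 1 the nitrogen with the methyl group is bonded to the ring carbon with the methyl group, and in path 2 it is bonded to the ring carbon with the propyl chain.

Three questions stand open. How far have the new bonds come at each transition state? How high is each barrier? And what, if anything, sets the two saddle points apart?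

In both paths the reacting atoms form a ring of five atoms at the transition state. To follow the bonds around that ring we need a measure, and here the bond orders are of Wiberg's kind, in the IAO basis, at B3LYP-D3(BJ)/def2-SVP. We take the pairing we drew, and N4-C3 has made 32% of its change in bond order at the transition state of path 1, and N6-C1 has made 36% of its change in bond order. Now the other pairing, where N4-C1 has made 32% of its change in bond order at the transition state of path 2, and N6-C3 has made 37% of its change in bond order.

Next we ask how high each saddle point stands. Unless something else is named, an energy here is an electronic energy at ωB97M-V/def2-TZVP on geometries from B3LYP-D3(BJ)/def2-SVP in the gas phase and a barrier is counted from the separated molecules. Side by side on the board, the barrier in electronic energy above the separated molecules at ωB97M-V/def2-TZVP//B3LYP-D3(BJ)/def2-SVP in the gas phase on path 1, 20.5 kcal/mol, and that on path 2, 20.4 kcal/mol, are about the same. Which of the two has the edge? Setting the two values against each other, the barrier in electronic energy above the separated molecules at ωB97M-V/def2-TZVP//B3LYP-D3(BJ)/def2-SVP in the gas phase of path 2 and that of path 1 lie 0.1 kcal/mol apart, which counts as about the same. On that gap, path 2 and path 1 lie too close to name a winner.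

What about the saddle points themselves? We put the forming bonds of the two structures beside each other, and the two paths are about the same in the mean share of their change in bond order that the two forming bonds have made and the synchronicity, all at the transition state. And where does each saddle point stand on its own path? The transition state is early in both paths.

The difference we can still point to is the one we drew at the start, the pairing of the ends. The two paths deliver two different rings, and we can ask how those rings compare in energy. For the two products, the reaction energy in electronic energy between the separate, relaxed molecules of the two sides at ωB97M-V/def2-TZVP//B3LYP-D3(BJ)/def2-SVP in the gas phase on path 1, -32.7 kcal/mol, and that on path 2, -33.3 kcal/mol, are about the same.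

One last line goes on the board, with the barriers from the method that supplied the geometries: the barrier in electronic energy above the separated molecules at B3LYP-D3(BJ)/def2-SVP in the gas phase on path 1, 14.5 kcal/mol, and that on path 2, 14.4 kcal/mol, are about the same.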